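Which bonds have to be made and broken, atom by atom, can be read from the reaction as drawn: `C=C[C:8]#[N+:1][O-:6].O=C[C:2](Cl)=[CH2:3]>>C=C[C:8]1=[N:1][O:6][C@@:2](Cl)(C=O)[CH2:3]1`. The step drawn here, read from left to right, is a 1,3-dipolar cycloaddition of a nitrile oxide to an alkene. The new bonds on the product side are C8-C3 and O6-C2, and no pair of atoms bonded on the left is parted. C8-N1 is a triple bond on the left and a double bond on the right, and C3-C2 drops to a single bond. The nitrile oxide `C=C[C:8]#[N+:1][O-:6]` carries a vinyl group on C8, with a formal positive charge on N1 and a formal negative charge on O6. The alkene `[CH2:3]=[C:2](Cl)C=O` has a methylene end, C3, and its other alkene carbon, C2, bears a chlorine atom and a formyl group. The product `C=C[C:8]1=[N:1][O:6][C@@:2](Cl)(C=O)[CH2:3]1` is built on a ring of five atoms, C8, N1, O6, C2 and C3, and carries no formal charges. The methylene end C3 is the carbon that takes up C8, and C2 is the carbon that takes up O6. In the product, C2 is a stereocentre, drawn as one configuration, with the chlorine atom and the formyl group as its two substituents outside the ring. The geometries come from B3LYP-D3(BJ)/def2-SVP and stay the same at both levels; the energies are electronic, in the gas phase; a reaction energy is the difference between the separate, relaxed molecules of the two sides. The reaction energy of this step is -44.2 kcal/mol at B3LYP-D3(BJ)/def2-SVP, -40.7 kcal/mol at B3LYP-D3(BJ)/def2-TZVP, a shift of +3.5 kcal/mol. For this class (1,539 counted steps), the shift has its median at +4.4 kcal/mol; +3.3 kcal/mol to +5.6 kcal/mol holds eight of ten; this step, one of those counted, lies inside that span. For a further step of this class, the class's rule gives that step's reaction energy at B3LYP-D3(BJ)/def2-TZVP as the one at B3LYP-D3(BJ)/def2-SVP plus 4.4 kcal/mol; 1.2 kcal/mol is the margin (how far that span reaches from its median); what the margin covers is the shift's spread among the counted steps, not the error of either level. On this step: -44.2 kcal/mol plus 4.4 kcal/mol gives -39.8 kcal/mol, against -40.7 kcal/mol at B3LYP-D3(BJ)/def2-TZVP, a gap of 0.9 kcal/mol, inside the margin. B3LYP-D3(BJ)/def2-TZVP puts this step's reaction energy too high: on the same geometries ωB97M-V/def2-TZVP gives -51.8 kcal/mol.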